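In `O=C(C(F)(F)F)[C@H:4]1[CH:2]=[CH:3][CH2:6][S:1]1(=O)=O>>O=C(C(F)(F)F)/[CH:4]=[CH:2]/[CH:3]=[CH2:6].O=[S:1]=O` the bonds that have to be broken are C4-S1 and C6-S1, both joining a ring carbon to sulfur; C4-C2 and C3-C6 have to gain double-bond character, and C2-C3 drops to a single bond. The step drawn here, read from left to right, is a cheletropic loss of sulfur dioxide from a 3-sulfolene to a diene. The reactant `O=C([C@H:4]1[CH:2]=[CH:3][CH2:6][S:1]1(=O)=O)C(F)(F)F` is a cyclic sulfone with a five-membered ring, which runs from S1 through C4, C2, C3 and C6 and back to S1. S1 carries two oxo oxygen atoms in addition to its two ring bonds. C2 and C3 each carry one hydrogen and share the one carbon-carbon double bond of the ring. C6 is a methylene carbon, bonded to C3 and S1, and bears two hydrogens and no other group. C4 bears one hydrogen and a trifluoroacetyl group: a ketone carbonyl carbon stands directly on C4 and carries a trifluoromethyl group. The two carbons attached to sulfur thus differ as drawn, with the acyl group on C4 and hydrogens alone on C6. C4 is also the stereocentre of the ring.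

As C4-S1 and C6-S1 break, S1 leaves with both of its oxygen atoms as sulfur dioxide, `O=S=O`, and the ring opens to a chain of the four carbons C4, C2, C3 and C6. In that chain C4-C2 rises to a double bond, C3-C6 rises to a double bond, and the former ring double bond C2-C3 is now a single bond between them. The product is the diene `[CH2:6]=[CH:3]/[CH:2]=[CH:4]/C(=O)C(F)(F)F`. C6 ends as a terminal methylene group. C4 keeps its hydrogen and its trifluoroacetyl group, so the ketone carbonyl now stands directly on the diene. The stereocentre at C4 is gone, and the drawn product has the trifluoroacetyl group and C3 trans across C4-C2. The trifluoromethyl group and the ketone carbonyl stay as they are drawn on both sides of the reaction. In the computed transition state of this step, the ketone carbonyl is s-cis to the forming C4-C2 double bond.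

A bond's progress is the share made of its change in Wiberg bond order from end to end of the path; the energies, electronic, in the gas phase, at B3LYP-D3(BJ)/def2-SVP, count from the minimum at the reactant end of the path. 14.7 kcal/mol is the barrier, -3.2 kcal/mol the reaction energy. At the saddle point C4-S1 measures 2.41 Å (bond order 0.28) and C6-S1 measures 2.20 Å (bond order 0.42). There the two breaking bonds have come 53% of their way on the mean; in its class, 408 steps computed alike, the median is 54% and eight of ten lie between 50% and 58%: this step lies inside that span. Cut in two at their median reaction energy, +1.1 kcal/mol, these steps stand so: the half with the lower reaction energies has its saddle points at a median of 54%, the other half at 55%: within a point of each other: in this class the two halves do not part; this step is of the half with the lower reaction energies. Three classes, computed alike and ordered by their median reaction energies, each with that median and, behind it, the median of how far the bonds have come at its saddle points: a 1,3-dipolar cycloaddition of an azide to an alkyne, 145 steps: -66.6 kcal/mol, 22%; a [2+2] cycloaddition of a ketene with an alkene to a cyclobutanone, 53 steps: -28.4 kcal/mol, 41%; this step's class, 408 steps: +1.1 kcal/mol, 54%. In this step's class the bonds have come within 4 points of the class's median in eight of ten or more of the steps: so much to allow for on a next step of the class. B3LYP-D3(BJ)/def2-SVP puts this step's barrier too low: on the same geometries ωB97M-V/def2-TZVP gives 28.7 kcal/mol. For steps of this kind ωB97M-V/def2-TZVP puts the reaction energy about 13 kcal/mol higher than B3LYP-D3(BJ)/def2-SVP does, which would make it about +10 kcal/mol for this step. In electronic energy the step is therefore uphill, not downhill. At ωB97M-V/def2-TZVP the median reaction energy for this step's class would be about +14 kcal/mol in place of +1.1 kcal/mol.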